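The bonds to be made and broken are read off the named atoms of this reaction: `O[CH3:6].N[NH:9][CH:8]=O>>O=[CH:8][CH2:6]O.N[NH2:9]`. This step is classed by the bonds that change in it: a carbon-carbon bond forms, a hydrogen-nitrogen bond forms, a carbon-hydrogen bond breaks and a carbon-nitrogen bond breaks; the other members are steps that start from two molecules, taken from a public data set and computed anew, that share this pattern. Membership goes by the changing bonds and by which of them share an atom, not by what else the molecules bear; the largest member has 10 non-hydrogen atoms. C6-C8 and H6-N9 have to form; C6-H6 and N9-C8 have to break. One molecule is methanol, `[CH3:6]O`, and C6 is its carbon, bearing the hydroxyl oxygen, H6 and two further hydrogens. Methanol has a single carbon, so C6 has no carbon neighbour in this reactant. The other molecule is formic hydrazide, `N[NH:9][CH:8]=O`. Its carbonyl carbon C8 bears a double-bonded oxygen, one hydrogen and N9. N9 bears one hydrogen and a terminal amino group. Neither reactant carries a formal charge, and neither holds a ring. At the saddle point C6, H6, N9 and C8 stand in a ring of four atoms. The new bond C6-C8 joins the two carbons in glycolaldehyde, `O=[CH:8][CH2:6]O`, where C6 bears C8 in place of H6 and C8 bears C6 in place of N9. C8 is now an aldehyde carbon, and C6 is a methylene carbon carrying the hydroxyl group. The new bond H6-N9 gives hydrazine, `N[NH2:9]`, where N9 bears the former H6 in place of C8. Both barriers count from the separated molecules, at B3LYP-D3(BJ)/def2-SVP in the gas phase, with geometries and harmonic frequencies of that level; in this class two molecules meet at the saddle point. A barrier with zero-point energy is the electronic barrier plus the change in the energy that vibrations retain at absolute zero. In electronic energy the barrier is 68.0 kcal/mol, with zero-point energy 67.1 kcal/mol: this step's correction comes to -0.9 kcal/mol. Among 130 steps of this class the correction runs from -2.6 kcal/mol to -0.4 kcal/mol in four cases of five, with -1.6 kcal/mol as its median; the step told here lies inside that range. With 1.6 kcal/mol taken off, the electronic barrier met the barrier with zero-point energy within 1.2 kcal/mol in at least four of five counted steps; the same serves for a further step of the class. Applied here the rule yields 66.4 kcal/mol, the calculation 67.1 kcal/mol; that leaves 0.7 kcal/mol, which is inside the margin.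

How often such an estimate holds was counted on some computed cases of the class; for further cases it may hold less often.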